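`FC(F)(F)O[C@H:2]1[CH2:4][C@H:5]2[CH:1]=[CH:3][C@@H:11]1[CH:8]=[CH:10]2`

Look first at the bonds that have to go, C5-C4 and C11-C2, in `FC(F)(F)O[C@H:2]1[CH2:4][C@H:5]2[CH:1]=[CH:3][C@@H:11]1[CH:8]=[CH:10]2>>FC(F)(F)O[CH:2]=[CH2:4].[cH:5]1[cH:1][cH:3][cH:11][cH:8][cH:10]1`. These two bonds break, and none forms as drawn. Now follow the atoms around the rings. C2 carries the oxygen with the trifluoromethyl group, and C4 is its methylene neighbour. With C5-C4 and C11-C2 gone, C2 and C4 leave as one fragment, and C2-C4 rises to a double bond. What stays behind? C5 and C11 are the two bridgeheads. You can read two double bonds on the left, C1-C3 and C8-C10, and on the right those four atoms stand with C5 and C11 in the arene.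

As drawn, from left to right, this step is a retro-Diels-Alder loss of an alkene from a bicyclooctadiene to an arene.

So what is open? How high is the saddle point between these two ends? From which starting point do you count it? What happens to that number when you change the level? And where does the step lead?

Let us fix the convention: energies are given in electronic energy at ωB97M-V/def2-TZVP//B3LYP-D3(BJ)/def2-SVP in the gas phase, unless something else is named, and a barrier is counted from the reactant at its lowest located minimum. How high, then? This saddle point has a 39.9 kcal/mol barrier in electronic energy above the reactant at its lowest located minimum at ωB97M-V/def2-TZVP//B3LYP-D3(BJ)/def2-SVP in the gas phase.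

From where did we count? You have one molecule on the left, so there are no two partners to pull apart and no complex to compare them with. There is, though, a second place to start, the end of the path itself. Count from there, and the same saddle point has a 40.2 kcal/mol barrier in electronic energy above the minimum at the reactant end of the path at ωB97M-V/def2-TZVP//B3LYP-D3(BJ)/def2-SVP in the gas phase.

Now leave the geometries alone and change the level. What do the five levels give? With the saddle point and the minima on both sides kept as optimised at B3LYP-D3(BJ)/def2-SVP, the barrier in electronic energy above the reactant at its lowest located minimum in the gas phase comes to 32.8 kcal/mol at B3LYP-D3(BJ)/def2-SVP, 31.1 kcal/mol at B3LYP-D3(BJ)/def2-TZVP, 38.3 kcal/mol at M06-2X/6-31G(d), 39.6 kcal/mol at ωB97X-D/def2-TZVP and 39.9 kcal/mol at ωB97M-V/def2-TZVP.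

How big is each move against the level of the geometries? Take three of them in turn. Going from B3LYP-D3(BJ)/def2-SVP to B3LYP-D3(BJ)/def2-TZVP//B3LYP-D3(BJ)/def2-SVP, in electronic energy in the gas phase, lowers the barrier, counted from the reactant at its lowest located minimum, by 1.8 kcal/mol. Then, going from B3LYP-D3(BJ)/def2-SVP to M06-2X/6-31G(d)//B3LYP-D3(BJ)/def2-SVP, in electronic energy in the gas phase, raises the barrier, counted from the reactant at its lowest located minimum, by 5.5 kcal/mol. Finally, going from B3LYP-D3(BJ)/def2-SVP to ωB97X-D/def2-TZVP//B3LYP-D3(BJ)/def2-SVP, in electronic energy in the gas phase, raises the barrier, counted from the reactant at its lowest located minimum, by 6.8 kcal/mol.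

Where does the step lead? Two reaction energies close the case. The step shows a reaction energy of -7.5 kcal/mol in electronic energy between the minima at the two ends of the path at B3LYP-D3(BJ)/def2-SVP in the gas phase. It also shows a reaction energy of -1.2 kcal/mol in electronic energy between the minima at the two ends of the path at ωB97M-V/def2-TZVP//B3LYP-D3(BJ)/def2-SVP in the gas phase.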